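`CCOC(=O)[C:1]#[N+:3][S-:4].COC(=O)[C:8]#[N:6]`

Two bonds have to be made in this case, C1-N6 and S4-C8, and as drawn none has to be broken outright. Here is the whole reaction, with labels on the reacting atoms: `CCOC(=O)[C:1]#[N+:3][S-:4].COC(=O)[C:8]#[N:6]>>CCOC(=O)[c:1]1[n:3][s:4][c:8](C(=O)OC)[n:6]1`. Take the left side of that scheme, and you see two molecules. In the first, an ethyl ester group is attached to C1, C1 is triply bonded to N3, and N3 is bonded to S4; N3 carries a formal positive charge and S4 a formal negative one. In the second, a methyl ester group is attached to C8, and C8 is triply bonded to N6. Now take the right side. The drawn product holds a five-membered ring. Walk round that ring and you meet C1, N3, S4, C8 and N6, and then you are back at C1. So C1 has N6 as a new neighbour and S4 has C8, while each ester group stays on the carbon that carried it. C1-N3 and N6-C8 are still there, drawn as ring bonds where the left side has triple bonds.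

As drawn, from left to right, this step is a 1,3-dipolar cycloaddition of a nitrile sulfide to a cyano group.

To follow the path, you need two conventions. Unless something else is named, an energy here is an electronic energy at B3LYP-D3(BJ)/def2-SVP in the gas phase and a barrier is counted from the complex of the two partners. Also, charges are IAO charges and bond orders are Wiberg bond orders in the IAO basis. Now keep your eye on the four atoms C1, N6, S4 and C8.

Where does the transition state lie? The transition state lies at 31% of the stretch of the path in which the bonds change. What do C1-N6 and S4-C8 look like at that point? At 31% of the stretch of the path in which the bonds change, the electronic energy at B3LYP-D3(BJ)/def2-SVP in the gas phase is 9.9 kcal/mol above the complex of the two partners, with C1-N6 at 2.04 Å (bond order 0.31), S4-C8 at 2.73 Å (0.20). How high is the climb? It comes out as a 9.9 kcal/mol barrier in electronic energy above the complex of the two partners at B3LYP-D3(BJ)/def2-SVP in the gas phase. Next to it stands an 11.8 kcal/mol barrier in electronic energy above the complex of the two partners at ωB97M-V/def2-TZVP//B3LYP-D3(BJ)/def2-SVP in the gas phase. And how far have the forming bonds come by then? The two forming bonds have made 21% of their change in bond order at the transition state, on average: by that measure (under 40% early, over 60% late) it is early; where it lies on the way, in per cent of the stretch, is another measure.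

The path has a single stage. Now you turn to C1-N6 and S4-C8 once more. At 100% of the stretch of the path in which the bonds change, the electronic energy at B3LYP-D3(BJ)/def2-SVP in the gas phase is 39.8 kcal/mol below the complex of the two partners, with C1-N6 at 1.39 Å (bond order 1.20), S4-C8 at 1.83 Å (1.09).

Mind you, the point at 100% of that stretch is not the path's end: its energy stands 9.5 kcal/mol above the minimum at the product end of the path. The calculation gives a -49.3 kcal/mol reaction energy in electronic energy between the minima at the two ends of the path at B3LYP-D3(BJ)/def2-SVP in the gas phase. On the same geometries the more reliable ωB97M-V/def2-TZVP gives this step a reaction energy of -58.6 kcal/mol.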